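Look first at what the drawing gives you. The reactant `C[C:2]1=[C:1](N)[N:9](O)[NH:7][NH:8]1` is a ring of five atoms: the carbons C1 and C2 and the nitrogens N9, N7 and N8. C1 carries an amino group, C2 carries a methyl group, N9 carries a hydroxyl group, and N7 and N8 each carry one hydrogen. C1 and C2 are drawn with a double bond between them. The product `C/[C:2]([C:1](=[NH2+])[N-:9]O)=[NH+:8]/[NH-:7]` is an open chain with the same atoms.

Which bond has to go? N9-N7 breaks, and no new bond is drawn in return. In the product, C1-C2 drops to a single bond, while C2-N8 and the bond from C1 to the amino nitrogen rise to double bonds. N9 and N7 are drawn with negative formal charges, while N8 and the nitrogen of the former amino group are drawn with positive ones.

What would you say with the structures alone in front of you? The forecaster reasoned that a single bond between two nitrogens with lone pairs is weak and could be cleaved. It thought that the open chain with its separated charges would be costly in the gas phase. The forecaster pictured the amino group, the hydroxyl group and the methyl group as helpers, but it reasoned that they could make up for the charge separation only in part. The barrier was therefore expected to be high. The forecaster argued that the product would lie above the reactant, so the transition state should come late, with the breaking bond already long. The forecaster reasoned that the electrons reorganise along with the stretching of this one bond, so the path should run in one stage.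

Now walk along the path with me. Two conventions before anything else. On the energies, the level is B3LYP-D3(BJ)/def2-SVP in the gas phase and the energies are given in electronic energy, unless something else is named; a barrier is counted from the minimum at the reactant end of the path. On the bonds, by bond order is meant the Wiberg bond order in the IAO basis.

Keep your eye on the two nitrogens that part, and stop at the top of the profile: at 44% of the stretch of the path in which the bonds change the electronic energy at B3LYP-D3(BJ)/def2-SVP in the gas phase is 18.0 kcal/mol above the minimum at the reactant end of the path, with N9-N7 at 1.98 Å (bond order 0.52). Where does the saddle point lie? The transition state comes at 44% of the stretch of the path in which the bonds change. On its position: the blind forecast that the transition state would be late does not hold: judged by how far the bond changes have come, the transition state is central.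

How high is the climb? The calculation gives a barrier in electronic energy above the minimum at the reactant end of the path at B3LYP-D3(BJ)/def2-SVP in the gas phase that comes to 18.0 kcal/mol. Beside it, on the same geometries, the calculation gives a barrier in electronic energy above the minimum at the reactant end of the path at ωB97M-V/def2-TZVP//B3LYP-D3(BJ)/def2-SVP in the gas phase that comes to 26.3 kcal/mol. On the height: the blind forecast of 36.0 kcal/mol for the barrier in electronic energy above the minimum at the reactant end of the path at B3LYP-D3(BJ)/def2-SVP in the gas phase was 18.0 kcal/mol too high.

Move on past the top and look again at the same pair of nitrogens and at the energy: at 74% of the stretch of the path in which the bonds change the electronic energy at B3LYP-D3(BJ)/def2-SVP in the gas phase is 11.2 kcal/mol above the minimum at the reactant end of the path, with N9-N7 at 2.30 Å (bond order 0.25).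

And the shape of the whole profile? On that question, the blind forecast that the path would run in one stage holds: the path runs in one stage.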